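Which bonds change in the step `[CH3:9][OH:8].Fc1cc(F)cc(C[CH:7]=[O:5])c1>>[CH2:9]=[O:8].Fc1cc(F)cc(C[CH2:7][OH:5])c1`, and what sits at its reacting atoms?

The step drawn here, read from left to right, is an uncatalysed transfer of two hydrogens from an alcohol to a carbonyl group.

The alcohol is methanol, `[CH3:9][OH:8]`: C9 carries three hydrogens, H9 among them, and a single bond to O8, and O8 carries H8. The carbonyl partner is the aldehyde `[O:5]=[CH:7]Cc1cc(F)cc(F)c1`: C7 bears one hydrogen, a double bond to O5 and a methylene group. That methylene group joins a benzene ring with two fluorines, each meta to the methylene group. Two bonds break, H9-C9 and O8-H8. Two bonds form, H9-C7 and H8-O5. H9 passes from C9 to C7, and H8 passes from O8 to O5. C9-O8 rises to a double bond, and C7-O5 drops to a single bond. The products are formaldehyde, `[CH2:9]=[O:8]`, and the alcohol `[OH:5][CH2:7]Cc1cc(F)cc(F)c1`, in which C7 is a methylene carbon bearing the hydroxyl group of O5 and the former H8.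

The geometries are those optimised in the gas phase, and a solvent model enters by single-point energies on them; every barrier here is an electronic energy at B3LYP-D3(BJ)/def2-SVP; as its zero a barrier has the separated molecules. For this step a barrier of 22.8 kcal/mol in a conductor-like polarizable continuum model of acetonitrile stands beside one of 21.9 kcal/mol in the SMD (solvation model based on density) continuum model of acetonitrile; that makes a shift of -0.9 kcal/mol. Taking the 249 counted steps of the class together, a median shift of -0.8 kcal/mol is found, and a span of -1.0 kcal/mol to -0.5 kcal/mol for eight of ten; this step belongs to those counted and lies within that span. If a further step of this class is in question, to get the barrier in the SMD model of acetonitrile, take 0.8 kcal/mol off the one in the conductor-like model of acetonitrile; the margin on that is 0.3 kcal/mol, the farthest that the span runs from its median; such a margin leaves each model's own error aside. Taking this step as the case, 22.8 kcal/mol less 0.8 kcal/mol is 22.0 kcal/mol, and the calculation in the SMD model of acetonitrile has 21.9 kcal/mol, so that 0.1 kcal/mol lies between the two, inside the margin; had nothing been taken off, 0.9 kcal/mol would lie between the two. On the same geometries the more reliable ωB97M-V/def2-TZVP puts this step's gas-phase barrier 9.6 kcal/mol higher than B3LYP-D3(BJ)/def2-SVP does.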